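`C/[CH:1]=[CH:6]/OC(F)(F)F.N#Cc1ccc([C:7](=[O:3])[O:2][OH:4])cc1>>C[C@H:1]1[C@H:6](OC(F)(F)F)[O:4]1.N#Cc1ccc([C:7]([OH:3])=[O:2])cc1`

`C/[CH:1]=[CH:6]/C.N#Cc1ccc([C:7](=[O:3])[O:2][OH:4])cc1>>C[C@@H:1]1[C@@H:6](C)[O:4]1.N#Cc1ccc([C:7]([OH:3])=[O:2])cc1`

Read from left to right, both reactions drawn here are of one class: each is an epoxidation of an alkene by a peracid (the Prilezhaev reaction).

The one change between the two structures: the trifluoromethoxy member has a trifluoromethoxy group on C6, and the methyl member has a methyl group on C6. C6 is an alkene carbon and a reacting atom, and the varied group sits directly on it. C1, the other alkene carbon, bears a methyl group and one hydrogen in both members, so the methyl member's alkene has a methyl group at each end of C1-C6.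

The oxidant is the same in both members: a peracid on a benzene ring, with a cyano group para to the peracid group. C7 is the carbonyl carbon, O3 its carbonyl oxygen and O2 the inner peroxide oxygen. O4 is the outer one, and it bears H4.

Same bond changes in both members. C1-O4 and C6-O4 form, so O4 moves onto the alkene. O4-O2 and O4-H4 break, and H4-O3 forms. C1-C6 drops to a single bond, C7-O3 drops to a single bond, and O2-C7 rises to a double bond.

Two products from each member. One is an epoxide, a three-membered ring of two carbons and one oxygen, which still carries the varied group. The other is the carboxylic acid of the cyano-substituted ring, the same molecule from both members, with the former H4 now on O3.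

The barriers are given in electronic energy, in the gas phase; a gap is called only where it is larger than 1.0 kcal/mol; either member's barrier starts from the separated molecules; both levels use one set of geometries, optimised at B3LYP-D3(BJ)/def2-SVP.

The trifluoromethoxy member's barrier stands at 26.0 kcal/mol and the methyl member's at 22.3 kcal/mol at M06-2X/def2-TZVP; between the two lies a gap of 3.7 kcal/mol, the methyl member being the lower.

For the trifluoromethoxy member the barrier at ωB97M-V/def2-TZVP is 21.5 kcal/mol, for the methyl member it is 18.2 kcal/mol; between the two lies a gap of 3.3 kcal/mol, the methyl member being the lower.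

The change from M06-2X/def2-TZVP to ωB97M-V/def2-TZVP moves the trifluoromethoxy member's barrier by -4.5 kcal/mol and the methyl member's by -4.1 kcal/mol; the gap, the methyl member's barrier less the trifluoromethoxy member's, goes from -3.7 kcal/mol to -3.3 kcal/mol: a move of 0.4 kcal/mol.

With 570 pairs of 412 reactions of this class counted, a barrier's move has a median size of 4.1 kcal/mol, a gap's move one of 0.2 kcal/mol, and eight of ten gaps move by no more than 0.5 kcal/mol; the order that is called at M06-2X/def2-TZVP, in 443 pairs, stands at ωB97M-V/def2-TZVP in 422, is turned round in none and is too close to call in 21; this pair is among those counted.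

Turning to a further pair of the class, carry the gap over from M06-2X/def2-TZVP to ωB97M-V/def2-TZVP unchanged and allow 0.5 kcal/mol, which covers eight cases of ten; a barrier by itself moves by 4.1 kcal/mol in the median, at least twice as far as a gap (0.2 kcal/mol); none of these numbers says how accurate either level is.

Here the gap moves by 0.4 kcal/mol, which is within the allowance of 0.5 kcal/mol; and the order stands: the lower barrier is the methyl member's at M06-2X/def2-TZVP and at ωB97M-V/def2-TZVP.

How often such an estimate holds was counted on some computed cases of the class; for further cases it may hold less often.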